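Whoever made the forecast for this step had the drawn structures, the bonds that change, the level, the medium and the question in hand, and not one number from the calculation: no energy, no length, no bond order. The reaction as drawn is `Fc1cccc([C:5]([CH:8]=[C:3]=[O:2])=[O:6])c1.CO[C:1]#[CH:10]>>CO[c:1]1[o:6][c:5](-c2cccc(F)c2)[cH:8][c:3](=[O:2])[cH:10]1`. As drawn, from left to right, this step is a [4+2] cycloaddition of an alpha-oxoketene with an alkyne to a 4H-pyran-4-one. Partner A is `[O:2]=[C:3]=[CH:8][C:5](=[O:6])c1cccc(F)c1`, which bears O2, C3, C5, O6 and C8, and partner B is `[CH:10]#[C:1]OC`, which bears C1 and C10.

Reading the drawing as a chemist would, partner A carries a chain of O6, C5, C8, C3 and O2. The ketone carbon C5 bears the fluorinated phenyl ring and the oxygen O6, C8 bears one hydrogen, and C3 is the middle carbon of the ketene. Partner B is a terminal alkyne: C1 bears the methoxy group and C10 bears the hydrogen. Two bonds form, O6-C1 and C3-C10. The product has a six-membered ring. As drawn, C5-C8 rises to a double bond, O6-C5 and C8-C3 drop to single bonds, and C1-C10 drops from a triple to a double bond.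

From these structures the forecaster reasoned that C3 would be the most electrophilic site in partner A. It reasoned that the aroyl group and the fluorinated ring would add to that pull. On the alkyne the forecaster assumed that the methoxy group would push electron density onto C10, and that C1 would be left to carry positive character. The forecaster pictured C10 attacking C3 with O6 closing onto C1 only afterward. It expected C3-C10 to be advanced but still long at the saddle point and O6-C1 to be barely begun. A well-matched pair of partners and a chain ready to close should keep the barrier above the complex low. The forecaster judged that the lost straightness of the alkyne and the lost ketene character would add to that barrier. The forecaster concluded that a low barrier, a strong release of energy and a long second bond would mark the transition state as early. It guessed a figure for the barrier and a length for each of the two forming bonds.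

Now the optimised geometry of the saddle point. Take the new carbon-carbon bond. The optimised structure has C3-C10 at 2.13 Å at the transition state, against C3-C10 at 1.46 Å at the product end of the path. The blind forecast of 2.15 Å for C3-C10 at the transition state came out 0.02 Å too long, which counts as a hit. On the oxygen side of the ring the same structure has O6-C1 at 2.65 Å, against O6-C1 at 1.35 Å at the product end of the path. The blind forecast of 2.75 Å for O6-C1 at the transition state came out 0.10 Å too long, which counts as a hit.

With the geometry in hand, the next question is what the step costs and what it pays. Barriers are counted from the complex of the two partners; unless something else is named they are given in electronic energy, in the gas phase, at ωB97M-V/def2-TZVP//B3LYP-D3(BJ)/def2-SVP. For the whole step the calculation gives a reaction energy of -64.3 kcal/mol in electronic energy between the minima at the two ends of the path at ωB97M-V/def2-TZVP//B3LYP-D3(BJ)/def2-SVP in the gas phase. Reaching the saddle point means bending both molecules out of their resting shapes. The bill opens with 15.3 kcal/mol of electronic energy to distort partner A into its transition-state shape at B3LYP-D3(BJ)/def2-SVP in the gas phase. Next on the bill comes 5.4 kcal/mol of electronic energy to distort partner B into its transition-state shape at B3LYP-D3(BJ)/def2-SVP in the gas phase. Set against the bill is an electronic interaction energy of -17.8 kcal/mol between the two distorted partners at the transition state at B3LYP-D3(BJ)/def2-SVP in the gas phase. A first figure for the climb is a barrier in electronic energy above the separated molecules at B3LYP-D3(BJ)/def2-SVP in the gas phase that comes to 2.8 kcal/mol. The step itself carries a barrier in electronic energy above the complex of the two partners at ωB97M-V/def2-TZVP//B3LYP-D3(BJ)/def2-SVP in the gas phase that comes to 14.0 kcal/mol. The blind forecast of 10.0 kcal/mol for the barrier in electronic energy above the complex of the two partners at ωB97M-V/def2-TZVP//B3LYP-D3(BJ)/def2-SVP in the gas phase came out 4.0 kcal/mol too low.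

That leaves the question of how far the bonds have come at the saddle point. By bond order is meant the Wiberg bond order in the IAO basis, by charge the IAO charge, at B3LYP-D3(BJ)/def2-SVP. The carbon-carbon bond being made shows a C3-C10 bond order of 0.29 at the transition state, and the carbon-oxygen one shows an O6-C1 bond order of 0.02. Inside partner A the structure has a C5-C8 bond order of 1.17, an O6-C5 bond order of 1.65 and a C8-C3 bond order of 1.48. The ketene carbonyl shows an O2-C3 bond order of 1.96. In partner B the structure has a C1-C10 bond order of 2.42. C3-C10 has covered 26% of the way to its product bond order, and O6-C1 has covered 2% of the way to its product bond order. The two forming bonds have made 14% of their change in bond order on average. The blind forecast that the transition state would be early holds: this is an early transition state.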